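Consider what the forecaster had in hand for this step: the structures, the bonds that change, the level, the medium and the question asked, and not one number of the calculation. The step as drawn is `C1CC2CCN1[C@@H](C2)CO[c:2]1ccc[c:3]([N+](=O)[O-])[cH:7]1.[CH3:9]>>C1C2CCN(CC2)[C@@H]1CO[C:2]1C=CC=[C:3]([C@@H:7]1[CH3:9])[N+](=O)[O-]`. The step is an attack of a small carbon radical at a carbon of a six-membered aromatic ring. On the substrate, C3 bears the nitro group, C2 bears an ether oxygen whose arm ends in a bicyclic amine, and C7 is the ring carbon bonded to both. The bond C7-C9 forms, and C2-C7 and C3-C7 drop to single bonds. In the product C7 carries the methyl group and its hydrogen, and C2 is drawn as the radical carbon.

The forecaster reasoned that disturbing the aromatic ring would impose an electronic barrier. It expected the unpaired electron to spread onto C2 and C3. The alkoxy group on one side and the nitro group on the other should stabilise it as a push-pull pair, and that should lower the barrier slightly relative to plain benzene. The forecaster thought the methyl radical close to neutral in polarity, so the electron-poor nitro ring should be a slightly better partner. The two groups beside C7 should add only a minor cost for so small a radical. The forecaster judged the bicyclic amine too remote to play much part. It reasoned that joining two separate species into one would add a free-energy cost to the electronic barrier. It expected an early transition state for the addition of a reactive radical, with the forming C7-C9 bond remaining long.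

Throughout what comes next, numbers mean gas-phase free energy (low modes after Grimme, 298 K, 1 atm), measured from the separate molecules. OrbMol v2 (a neural network potential) supplied coordinates and energies. Between the two sides of the step the calculation places a reaction energy of -11.3 kcal/mol between the isolated, relaxed molecules of both sides. For the addition itself there is a 14.3 kcal/mol barrier. The blind guess of 16.5 kcal/mol for the barrier ended up 2.2 kcal/mol too high. The path was traced from one starting conformer.

Now the ring bonds at C7. The ring bond on the ether side shows a C2-C7 separation of 1.39 Å at the reactant end, a C2-C7 distance of 1.41 Å in the transition state and a C2-C7 distance of 1.50 Å at the end of the path. The ring bond on the nitro side shows C3-C7 measuring 1.38 Å at the start of the path, a C3-C7 distance of 1.40 Å at the saddle point and a C3-C7 distance of 1.49 Å at the end of the path. The new bond shows C7-C9 of length 1.55 Å at the product end of the path and a C7-C9 distance of 2.26 Å at the saddle point. The forecast of 2.31 Å for C7-C9 ended up 0.05 Å too long. The potential was fitted to ωB97M-V with def2-TZVPD. To agree with DFT on like steps, the energy of the separated reactants was raised by four tenths of a kcal/mol.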